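Two bonds have to be made in `C[c:5]1[n:7][n:9][cH:3][n:11][n:6]1.CC(C)(C)[C:8]#[CH:2]>>CC(C)(C)[C:8]1=[CH:2][C@@:5]2(C)[N:7]=[N:9][C@@H:3]1[N:11]=[N:6]2`: C5-C2 and C3-C8. The step drawn here, read from left to right, is a Diels-Alder reaction of an azine with an alkyne. The six-membered ring of `C[c:5]1[n:7][n:9][cH:3][n:11][n:6]1` holds four nitrogens and two carbons. Those two carbons, C5 and C3, stand opposite each other in the ring. C5 carries the methyl group and C3 carries a hydrogen. In `[CH:2]#[C:8]C(C)(C)C`, C8 carries the tert-butyl group and C2 carries a hydrogen. So the methyl-bearing C5 is tied to the hydrogen end of the alkyne, and C3 to the end with the tert-butyl group. Nothing has to break outright as drawn, but the bonding changes all around the ring. C2-C8 drops to a double bond. C5-N6, C5-N7, N11-C3 and N9-C3 each drop to a single bond. N6-N11 and N7-N9 each rise to a double bond.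

What I want from the computation is a barrier, and I want to see how far that number depends on the level. The saddle point and the minima on both sides were optimised at B3LYP-D3(BJ)/def2-SVP in the gas phase, and every other level is a single point on those structures. Unless something else is named, an energy here is an electronic energy at B3LYP-D3(BJ)/def2-SVP in the gas phase and a barrier is counted from the separated molecules. What does each other level do to the barrier, and how high is the barrier at each?

Start with the level that keeps the basis set of the geometry: set against B3LYP-D3(BJ)/def2-SVP, B3LYP/def2-SVP//B3LYP-D3(BJ)/def2-SVP raises the barrier, counted from the separated molecules, by 10.0 kcal/mol; both barriers are in electronic energy in the gas phase. The next level keeps the functional of the geometry and changes the basis set: set against B3LYP-D3(BJ)/def2-SVP, B3LYP-D3(BJ)/def2-TZVP//B3LYP-D3(BJ)/def2-SVP raises the barrier, counted from the separated molecules, by 2.8 kcal/mol; both barriers are in electronic energy in the gas phase. Now take another functional on another basis set: set against B3LYP-D3(BJ)/def2-SVP, M06-2X/6-31G(d)//B3LYP-D3(BJ)/def2-SVP moves the barrier, counted from the separated molecules, by 0.6 kcal/mol: the two values count as about the same; both barriers are in electronic energy in the gas phase. Two further levels remain, and the first of them brings its own functional and basis set: set against B3LYP-D3(BJ)/def2-SVP, ωB97M-V/def2-TZVP//B3LYP-D3(BJ)/def2-SVP raises the barrier, counted from the separated molecules, by 3.9 kcal/mol; both barriers are in electronic energy in the gas phase. The last one does the same: set against B3LYP-D3(BJ)/def2-SVP, ωB97X-D/6-311+G(d,p)//B3LYP-D3(BJ)/def2-SVP raises the barrier, counted from the separated molecules, by 4.4 kcal/mol; both barriers are in electronic energy in the gas phase.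

How high, then, is this saddle point at each level, taken in the same order? With the saddle point and the minima on both sides kept as optimised at B3LYP-D3(BJ)/def2-SVP, the barrier in electronic energy above the separated molecules in the gas phase comes to 13.6 kcal/mol at B3LYP-D3(BJ)/def2-SVP, 23.6 kcal/mol at B3LYP/def2-SVP, 16.4 kcal/mol at B3LYP-D3(BJ)/def2-TZVP, 14.2 kcal/mol at M06-2X/6-31G(d), 17.5 kcal/mol at ωB97M-V/def2-TZVP and 18.0 kcal/mol at ωB97X-D/6-311+G(d,p).

Now the far end of the step: the product `CC(C)(C)C1=C[C@]2(C)N=N[C@H]1N=N2` against the two starting molecules. What does each level give for that? The calculation starts from a -40.6 kcal/mol reaction energy at B3LYP-D3(BJ)/def2-SVP in the gas phase, in electronic energy, between the separate, relaxed molecules of the two sides. In the same order of levels, next comes a -30.8 kcal/mol reaction energy at B3LYP/def2-SVP//B3LYP-D3(BJ)/def2-SVP in the gas phase, in electronic energy, between the separate, relaxed molecules of the two sides. The step then carries a -35.2 kcal/mol reaction energy at B3LYP-D3(BJ)/def2-TZVP//B3LYP-D3(BJ)/def2-SVP in the gas phase, in electronic energy, between the separate, relaxed molecules of the two sides. Beside that stands a -43.5 kcal/mol reaction energy at M06-2X/6-31G(d)//B3LYP-D3(BJ)/def2-SVP in the gas phase, in electronic energy, between the separate, relaxed molecules of the two sides. The remaining two entries are a -40.3 kcal/mol reaction energy at ωB97M-V/def2-TZVP//B3LYP-D3(BJ)/def2-SVP in the gas phase, in electronic energy, between the separate, relaxed molecules of the two sides and a -40.8 kcal/mol reaction energy at ωB97X-D/6-311+G(d,p)//B3LYP-D3(BJ)/def2-SVP in the gas phase, in electronic energy, between the separate, relaxed molecules of the two sides.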